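Which bonds have to be made and broken in `CC(=O)/[CH:9]=[N+:6](/C)[O-:2].FC(F)(F)[N:4]=[CH2:7]>>CC(=O)[C@@H:9]1[N:6](C)[O:2][CH2:7][N:4]1C(F)(F)F`? C9-N4 forms, and O2-C7 forms. As drawn, nothing comes apart outright: C9-N6 drops to a single bond, and N4-C7 drops to a single bond. The product closes a ring of five atoms, C9, N6, O2, C7 and N4, with the trifluoromethyl group on N4, the methyl group on N6 and the carbonyl group on C9. The formal charges on N6 and O2 are gone from the drawing of the product. The step drawn here, read from left to right, is a 1,3-dipolar cycloaddition of a nitrone to an imine. The transition state on this path is endo, with the acetyl carbonyl group s-cis to the reacting C9-N6 double bond.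

What has to be known now? How high does the saddle point lie, and what exactly does that height count? Does the figure stay put under another kind of energy, another level, other surroundings? And where does the path end?

A height means nothing until its reference is fixed. The setting, unless another is named: electronic energy, ωB97M-V/def2-TZVP//B3LYP-D3(BJ)/def2-SVP, the gas phase, with a barrier measured from the separated molecules. Counted this way, the calculation finds a 5.1 kcal/mol barrier at ωB97M-V/def2-TZVP//B3LYP-D3(BJ)/def2-SVP in the gas phase, in electronic energy, above the separated molecules.

Is that the whole answer? A sceptic asks next about zero-point energy, and the saddle point then carries a 6.3 kcal/mol barrier at ωB97M-V/def2-TZVP//B3LYP-D3(BJ)/def2-SVP in the gas phase, in electronic energy with zero-point energy, above the separated molecules. Enthalpy comes after it, with a 5.8 kcal/mol barrier at ωB97M-V/def2-TZVP//B3LYP-D3(BJ)/def2-SVP in the gas phase, in enthalpy, above the separated molecules.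

The free energy of activation is the difference in Gibbs free energy between the transition state and the starting molecules, the quantity that enters the rate constant of transition state theory. What does it come to here? The harmonic treatment brings a 19.6 kcal/mol barrier at ωB97M-V/def2-TZVP//B3LYP-D3(BJ)/def2-SVP in the gas phase, in free energy (harmonic, 1 atm), above the separated molecules. Does the handling of the low modes matter? That question is met with a 20.2 kcal/mol barrier at ωB97M-V/def2-TZVP//B3LYP-D3(BJ)/def2-SVP in the gas phase, in free energy (low modes after Grimme, 1 atm), above the separated molecules. The standard state remains to be checked. It brings a 17.7 kcal/mol barrier at ωB97M-V/def2-TZVP//B3LYP-D3(BJ)/def2-SVP in the gas phase, in free energy (harmonic, 1 M), above the separated molecules, and beside it stands an 18.3 kcal/mol barrier at ωB97M-V/def2-TZVP//B3LYP-D3(BJ)/def2-SVP in the gas phase, in free energy (low modes after Grimme, 1 M), above the separated molecules. The geometry's own level can be asked the same question: at B3LYP-D3(BJ)/def2-SVP in the gas phase, free energy (harmonic, 1 M) in place of electronic energy raises the barrier, counted from the separated molecules, by 12.6 kcal/mol.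

Now the method itself. What happens when the geometries stay untouched and only the energy is taken anew? With the saddle point and the minima on both sides kept as optimised at B3LYP-D3(BJ)/def2-SVP, the barrier in electronic energy above the separated molecules in the gas phase comes to 2.8 kcal/mol at B3LYP-D3(BJ)/def2-SVP, 11.1 kcal/mol at B3LYP/6-31G(d), 3.7 kcal/mol at M06-2X/6-311+G(d,p), 6.0 kcal/mol at M06-2X/def2-TZVP and 5.1 kcal/mol at ωB97M-V/def2-TZVP. Each of these can be set against the geometry's own level. For the first, going from B3LYP-D3(BJ)/def2-SVP to B3LYP/6-31G(d)//B3LYP-D3(BJ)/def2-SVP, in electronic energy in the gas phase, raises the barrier, counted from the separated molecules, by 8.3 kcal/mol. For the second, going from B3LYP-D3(BJ)/def2-SVP to M06-2X/6-311+G(d,p)//B3LYP-D3(BJ)/def2-SVP, in electronic energy in the gas phase, moves the barrier, counted from the separated molecules, by 0.9 kcal/mol: the two values count as about the same. For the third, going from B3LYP-D3(BJ)/def2-SVP to M06-2X/def2-TZVP//B3LYP-D3(BJ)/def2-SVP, in electronic energy in the gas phase, raises the barrier, counted from the separated molecules, by 3.2 kcal/mol.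

What remains is the surroundings of the molecules. With the first continuum treatment, the barrier, counted from the separated molecules, rises by 2.0 kcal/mol on the way from the gas phase into a conductor-like polarizable continuum model of acetonitrile, at B3LYP-D3(BJ)/def2-SVP, in electronic energy. With its companion, the barrier, counted from the separated molecules, moves by 0.6 kcal/mol on the way from the gas phase into the SMD (solvation model based on density) continuum model of acetonitrile, at B3LYP-D3(BJ)/def2-SVP, in electronic energy: the two values count as about the same. In the remaining pair, the barrier, counted from the separated molecules, rises by 1.2 kcal/mol on the way from the gas phase into a conductor-like polarizable continuum model of toluene, at B3LYP-D3(BJ)/def2-SVP, in electronic energy. Its partner adds that the barrier, counted from the separated molecules, moves by 0.6 kcal/mol on the way from the gas phase into the SMD (solvation model based on density) continuum model of toluene, at B3LYP-D3(BJ)/def2-SVP, in electronic energy: the two values count as about the same.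

Where does the step lead? The path has a reaction energy of -14.9 kcal/mol at B3LYP-D3(BJ)/def2-SVP in the gas phase, in electronic energy, between the minima at the two ends of the path. The step has a reaction energy of -21.7 kcal/mol at ωB97M-V/def2-TZVP//B3LYP-D3(BJ)/def2-SVP in the gas phase, in electronic energy, between the minima at the two ends of the path.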